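`CO[C@@H:5]1[C:2](=O)[CH:1]=[C:4]1c1ccc(C(C)=O)cc1`

The question is how high the barrier of the step below is, how long C2-C5 is at the transition state, and where on the path that transition state stands.

The forecaster could see the structures, the bonds that change, the level and the medium, and it could see no number of the calculation. The step as drawn is `CO[C@@H:5]1[C:2](=O)[CH:1]=[C:4]1c1ccc(C(C)=O)cc1>>CO/[CH:5]=[C:4](\c1ccc(C(C)=O)cc1)[CH:1]=[C:2]=O`. As drawn, from left to right, this step is an electrocyclic ring opening of a cyclobutenone to a vinylketene.

The structures can be read as follows. The four-membered ring of `CO[C@@H:5]1[C:2](=O)[CH:1]=[C:4]1c1ccc(C(C)=O)cc1` runs through C1, C2, C5 and C4. C2 carries the carbonyl oxygen, C5 carries the methoxy group and a hydrogen, and C4 carries an aryl ring with an acetyl group para to the point of attachment. C1-C4 is drawn as the ring double bond. In `CO/[CH:5]=[C:4](/[CH:1]=[C:2]=O)c1ccc(C(C)=O)cc1` the ring is gone, and an open chain runs from C5 through C4 and C1 to the ketene carbon C2. C2-C5 breaks. C1-C4 drops to a single bond. C4-C5 rises to a double bond, and C2-C1 rises to a double bond. The aryl ring and its acetyl group are drawn alike on both sides.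

The forecaster reasoned that the methoxy group on C5 should help the step. It expected that group to stabilize the partial positive character developing at C5 as the ring bond stretched. The aryl group on C4 should add conjugation to the forming C4-C5 double bond. The forecaster thought that the acetyl group should make this aryl group a modest acceptor, and that it should pair well with the electron-rich fragment forming beside it. It reasoned that these groups should bring the barrier below that of a ring without them. The opening of the ring was expected to be the main driving force, partly offset by the loss of the carbonyl group in favour of a ketene. The forecaster concluded that the two ends should lie close in energy, and that the transition state should stand near the middle of the path. It pictured C2-C5 at that point as roughly midway between bond and no bond.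

Now the calculation, starting with the geometry of the bond that breaks. The optimised structures carry a C2-C5 distance of 1.57 Å at the reactant end of the path and a C2-C5 distance of 2.08 Å at the transition state. The forecast of 2.10 Å for C2-C5 came out 0.02 Å too long, which counts as a hit.

How far have the bonds come at that point? The charges are IAO charges and the bond orders are of Wiberg's kind, in the IAO basis, at B3LYP-D3(BJ)/def2-SVP. The breaking bond appears as C2-C5 with a bond order of 0.41 at the transition state. Around it stand C2-C1 with a bond order of 1.35, C4-C5 with a bond order of 1.25 and C1-C4 with a bond order of 1.34. C2-C5 has covered 56% of the way to its product bond order. As to the place of the saddle point on the path, the blind forecast that the transition state would be central holds: the saddle point is central.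

The energy profile of the step comes next: the path runs in one stage. Barriers are counted from the minimum at the reactant end of the path; unless something else is named they are given in free energy (low modes after Grimme, 1 M), in the gas phase, at ωB97M-V/def2-TZVP//B3LYP-D3(BJ)/def2-SVP. Two continuum media come first. Going from the gas phase to the SMD (solvation model based on density) continuum model of acetonitrile at B3LYP-D3(BJ)/def2-SVP, in electronic energy, raises the barrier, counted from the reactant at its lowest located minimum, by 1.1 kcal/mol. For the second medium, going from the gas phase to the SMD (solvation model based on density) continuum model of toluene at B3LYP-D3(BJ)/def2-SVP, in electronic energy, moves the barrier, counted from the reactant at its lowest located minimum, by 0.9 kcal/mol, which counts as about the same.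

The barrier itself comes next. On the geometries optimised at B3LYP-D3(BJ)/def2-SVP, the saddle point's and those of the minima on both sides, the barrier in free energy (low modes after Grimme, 1 M) above the minimum at the reactant end of the path in the gas phase comes to 19.9 kcal/mol at B3LYP-D3(BJ)/def2-SVP, 24.3 kcal/mol at M06-2X/6-31G(d), 22.7 kcal/mol at M06-2X/def2-TZVP, 21.0 kcal/mol at PBE0-D3(BJ)/def2-TZVP and 23.7 kcal/mol at ωB97M-V/def2-TZVP. The blind forecast of 23.0 kcal/mol for the barrier in free energy (low modes after Grimme, 1 M) above the minimum at the reactant end of the path at ωB97M-V/def2-TZVP//B3LYP-D3(BJ)/def2-SVP in the gas phase came out 0.7 kcal/mol too low, which counts as a hit.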